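`FC(F)(F)[C:1]#[N+:3][O-:4].COC(=O)[C:6](CO)=[CH2:5]`

Two bonds have to be made in this cycloaddition, C1-C5 and O4-C6, and none is broken outright. The reaction as drawn is `FC(F)(F)[C:1]#[N+:3][O-:4].COC(=O)[C:6](CO)=[CH2:5]>>COC(=O)[C@@:6]1(CO)[O:4][N:3]=[C:1](C(F)(F)F)[CH2:5]1`. The first partner, `FC(F)(F)[C:1]#[N+:3][O-:4]`, carries a trifluoromethyl group on C1, which is triply bonded to N3; N3 bears the formal positive charge and O4 the negative one. The second partner, `COC(=O)[C:6](CO)=[CH2:5]`, has a methylene end, C5, doubly bonded to C6, and C6 holds both the methyl ester group and the hydroxymethyl group. In the product `COC(=O)[C@@:6]1(CO)[O:4][N:3]=[C:1](C(F)(F)F)[CH2:5]1` the atoms C1, N3, O4, C6 and C5 make up a five-membered ring. C1-N3 drops to a double bond there. C5-C6 drops to a single bond. C6 becomes a fully substituted ring carbon, attached to O4, to C5 and to its two original groups.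

The drawn structures leave several matters open. Where on the path does the transition state lie? How high is it? Do the two new bonds close at one pace, or does one of them trail the other? The reacting atoms form a ring of five atoms at the transition state, and the ester carbonyl group there is s-trans to the reacting C5-C6 double bond; beyond that, only the path itself can be consulted.

Two conventions are needed for what comes next. Throughout, by bond order is meant the Wiberg bond order in the IAO basis. In addition, energies are given in electronic energy at B3LYP-D3(BJ)/def2-SVP in the gas phase, unless something else is named, and a barrier is counted from the complex of the two partners.

The path is taken from the reactant end. What matters at the start of the stretch is the separation of the two carbon ends and of the oxygen from the substituted carbon, and what the arrangement costs: at 3% of the stretch of the path in which the bonds change the electronic energy at B3LYP-D3(BJ)/def2-SVP in the gas phase is 8.0 kcal/mol above the complex of the two partners, with C1-C5 at 2.51 Å (bond order 0.07), O4-C6 at 2.76 Å (0.04).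

The next thing to locate is the top of the profile. According to the calculation, the transition state comes at 26% of the stretch of the path in which the bonds change. By the same criterion, judged by how far the bond changes have come, the transition state is early. The climb itself comes out as an 11.7 kcal/mol barrier in electronic energy above the complex of the two partners at B3LYP-D3(BJ)/def2-SVP in the gas phase. A single-point evaluation on the same geometry returns a 13.5 kcal/mol barrier in electronic energy above the complex of the two partners at ωB97M-V/def2-TZVP//B3LYP-D3(BJ)/def2-SVP in the gas phase.

Beyond the top, the question of sequence can be put to the two forming bonds. The computed path shows that along the path O4-C6 lags behind C1-C5. The positions at which each bond passes its midpoint make this concrete: C1-C5 is half changed at 38% of the stretch of the path in which the bonds change, whereas O4-C6 is half changed at 59% of that stretch. As to whether this offset splits the event, along the path the bonds change in one stage.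

What remains is the product end, where the ring atoms and the energy can be inspected once again: at 97% of the stretch of the path in which the bonds change the electronic energy at B3LYP-D3(BJ)/def2-SVP in the gas phase is 30.6 kcal/mol below the complex of the two partners, with C1-C5 at 1.53 Å (bond order 0.98), O4-C6 at 1.64 Å (0.79).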